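The alkyne `C[C:5]#[C:6]c1ccccn1` bears a methyl group on C5 and a pyridyl ring on C6. The azide `C=C[N:7]=[N+:1]=[N-:8]` bears a vinyl group on N7, and the azide `C[N:7]=[N+:1]=[N-:8]` bears a methyl group on the same atom. In each azide, N1 stands between N7 and N8. The reaction of the vinyl member, as drawn, is `C=C[N:7]=[N+:1]=[N-:8].C[C:5]#[C:6]c1ccccn1>>C=C[n:7]1[n:1][n:8][c:6](-c2ccccn2)[c:5]1C`. Two bonds form, N7-C5 and N8-C6. The product `C=C[n:7]1[n:1][n:8][c:6](-c2ccccn2)[c:5]1C` carries the vinyl group on N7, the methyl group on C5 and the pyridyl ring on C6, and N7, N1, N8, C6 and C5 make up its ring of five atoms. The varied group sits directly on N7, an atom that gains a bond.

From the structures, a vinyl group on N7 would conjugate with the azide in the reactant. The forecaster reasoned that N7 would give up part of this conjugation as it rehybridized toward a ring nitrogen. A methyl group on N7 should lose no such stabilization on the way to the transition state. The forecaster thought that the size of the vinyl group would add a small penalty at the forming N7-C5 bond. A better orbital match should offset part of this cost. The forecaster expected the methyl member to have the lower barrier, and it guessed a figure for the gap.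

The setting, unless another is named: electronic energy, ωB97M-V/def2-TZVP//B3LYP-D3(BJ)/def2-SVP, the gas phase, with a barrier measured from the complex of the two partners. On the order of the two members, the blind forecast that the methyl member would have the lower barrier does not hold: the barrier in electronic energy above the complex of the two partners at ωB97M-V/def2-TZVP//B3LYP-D3(BJ)/def2-SVP in the gas phase for the methyl member, 27.1 kcal/mol, is higher than that for the vinyl member, 25.6 kcal/mol. The blind forecast of 1.5 kcal/mol for the gap by which the methyl member would lie below the other, both barriers taken in electronic energy above the complex of the two partners at ωB97M-V/def2-TZVP//B3LYP-D3(BJ)/def2-SVP in the gas phase, came out 3.0 kcal/mol too large. In the calculation, the barrier in electronic energy above the complex of the two partners at ωB97M-V/def2-TZVP//B3LYP-D3(BJ)/def2-SVP in the gas phase of the vinyl member lies 1.5 kcal/mol below that of the methyl member.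

The transition states come next. At each of them, N7, N1, N8, C6 and C5 form a ring of five atoms. Bond orders are Wiberg bond orders in the IAO basis, at B3LYP-D3(BJ)/def2-SVP. The new bond at the changed atom is N7-C5, and its partner across the ring is N8-C6. At the transition state of the vinyl member, N8-C6 and N7-C5 are about equally far along. For the other azide, N8-C6 and N7-C5 are about equally far along at the transition state of the methyl member. Across the pair, the two members are about the same in the mean share of their change in bond order that the two forming bonds have made, the share of its change in bond order that N7-C5 has made, the share of its change in bond order that N8-C6 has made and the synchronicity, all at the transition state. As for the position on the path, the transition state is early in both members.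

The step ends at the product of each member, and here the reaction energy in electronic energy between the minima at the two ends of the path at ωB97M-V/def2-TZVP//B3LYP-D3(BJ)/def2-SVP in the gas phase for the vinyl member, -71.5 kcal/mol, is higher than that for the methyl member, -73.4 kcal/mol. A second pair of barriers completes the comparison. The vinyl member shows a barrier of 21.0 kcal/mol in electronic energy above the complex of the two partners at B3LYP-D3(BJ)/def2-SVP in the gas phase for the vinyl member. The methyl member shows a barrier of 24.1 kcal/mol in electronic energy above the complex of the two partners at B3LYP-D3(BJ)/def2-SVP in the gas phase for the methyl member.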